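`C[C:2](C)(C=O)[C:7](=[O:5])[N-:8][Cl:6]`

Does the chloride leave N8 before C2 arrives there, or does C2 arrive first? Let us write the step on the board: `C[C:2](C)(C=O)[C:7](=[O:5])[N-:8][Cl:6]>>C[C:2](C)(C=O)[N:8]=[C:7]=[O:5].[Cl-:6]`.

The step drawn here, read from left to right, is a Hofmann rearrangement of an N-haloamide anion to an isocyanate and a halide ion.

Start with the left side. C2 carries two methyl groups and a formyl group, and it is joined to the carbonyl carbon C7, which holds O5 and N8. N8 bears the negative charge and Cl6. On the right, C2 is bonded to N8, and the chloride stands alone. We need C2-N8 to form, C2-C7 to break and N8-Cl6 to break, while C7-N8 gains double-bond character. So C2, with its three groups, has to move from one atom to its neighbour. Does an intermediate lie on the way, or do these changes share a single saddle point?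

The path runs in one stage. We turn to the distances. The reactant has C2-C7 measuring 1.57 Å at the reactant end of the path and N8-Cl6 measuring 1.81 Å. The new bond finishes with C2-N8 measuring 1.45 Å at the product end of the path. Between these ends, the saddle point shows C2-N8 at 2.18 Å and C2-C7 at 1.82 Å and N8-Cl6 at 2.37 Å at the transition state.

To put a scale on those distances, we need a definition. By bond order is meant the Wiberg bond order in the IAO basis, by charge the IAO charge, at B3LYP-D3(BJ)/ma-def2-SVP (with p functions on hydrogen). How far has each bond come on that scale? N8-Cl6 has made 61% of its change in bond order at the transition state, and C2-C7 has made 45% of its change in bond order. For the new bond, C2-N8 has made 21% of its change in bond order. Back to the nitrogen: along the path N8-Cl6 changes before C2-N8. The saddle point also carries a C7-N8 bond order of 1.75 at the transition state.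

Where does it lie between the two ends? This is a central transition state, and on average the three forming and breaking bonds stand at 42% of their change in bond order at the transition state. How much charge has reached the departing chlorine? We read -0.13 e on Cl6 at the reactant end of the path and -0.67 e on Cl6 at the transition state.

Now, how high is the climb? Here the level is ωB97M-V/def2-TZVP//B3LYP-D3(BJ)/ma-def2-SVP (with p functions on hydrogen) in a conductor-like polarizable continuum model of water, energies are told in free energy (harmonic, 1 atm) and a barrier is measured from the reactant at its lowest located minimum, save where something else is named; the geometries were optimised in that medium too. The calculation gives a barrier that comes to 19.8 kcal/mol in free energy (harmonic, 1 atm) above the reactant at its lowest located minimum at ωB97M-V/def2-TZVP//B3LYP-D3(BJ)/ma-def2-SVP (with p functions on hydrogen) in a conductor-like polarizable continuum model of water. And where does the step end? It closes with a reaction energy of -44.8 kcal/mol in free energy (harmonic, 1 atm) between the separate, relaxed molecules of the two sides at ωB97M-V/def2-TZVP//B3LYP-D3(BJ)/ma-def2-SVP (with p functions on hydrogen) in a conductor-like polarizable continuum model of water.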